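`CO[c:9]1[cH:8][cH:6]o[cH:5]1.CO/[CH:2]=[CH:3]/C#N`

Let us look at the groups before anything else: the furan ring carries a methoxy group on C9, right next to C5, and the alkene carries a methoxy group on C2 and a cyano group on C3. Here is the step as we draw it: `CO[c:9]1[cH:8][cH:6]o[cH:5]1.CO/[CH:2]=[CH:3]/C#N>>CO[C:9]1=[CH:8][C@@H:6]2O[C@H:5]1[C@@H:3](C#N)[C@@H:2]2OC`. As drawn, from left to right, this step is a Diels-Alder reaction. Two bonds form, C6-C2 and C5-C3. C8-C9 rises to a double bond. C6-C8 drops to a single bond, as do C9-C5 and C2-C3. At the transition state the reacting atoms form a ring of six atoms, and we are on the exo path.

From the structures one would expect the partners to suit each other electronically. The methoxy group on C9 should raise the ring's occupied frontier orbital, and the forecaster mistakenly took the cyano group to make C3 electrophilic, when it makes the far carbon, C2, the electrophilic one. On the forecaster's premise, that match should pull the barrier down. The forecaster reasoned that the furan ring would pay for losing its aromatic character. The product should trade two pi bonds for two sigma bonds, but the forecaster thought the bicyclic frame would take back part of that gain. The forecaster concluded that a barrier would remain and that the reaction would still release energy.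

Time to put energies on the board. The level is ωB97M-V/def2-TZVP//B3LYP-D3(BJ)/def2-SVP in the gas phase, the energies are given in electronic energy and a barrier is counted from the separated molecules, unless something else is named. For the climb to the saddle point, the calculation gives a barrier of 23.4 kcal/mol at ωB97M-V/def2-TZVP//B3LYP-D3(BJ)/def2-SVP in the gas phase, in electronic energy, above the separated molecules. The blind forecast of 20.0 kcal/mol for the barrier in electronic energy above the separated molecules at ωB97M-V/def2-TZVP//B3LYP-D3(BJ)/def2-SVP in the gas phase lies 3.4 kcal/mol under the calculated value.

Now we walk through the kinds of energy. With zero-point energy we have a barrier of 24.0 kcal/mol at ωB97M-V/def2-TZVP//B3LYP-D3(BJ)/def2-SVP in the gas phase, in electronic energy with zero-point energy, above the separated molecules. Enthalpy comes next, with a barrier of 23.5 kcal/mol at ωB97M-V/def2-TZVP//B3LYP-D3(BJ)/def2-SVP in the gas phase, in enthalpy, above the separated molecules. Free energy brings us to a barrier of 37.0 kcal/mol at ωB97M-V/def2-TZVP//B3LYP-D3(BJ)/def2-SVP in the gas phase, in free energy (harmonic, 1 atm), above the separated molecules.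

The treatment of low modes after Grimme places each vibration's entropy between that of a harmonic oscillator and that of a free rotor, the softer the vibration the closer to the rotor, while zero-point energy and enthalpy stay harmonic. With that treatment we write down a barrier of 37.6 kcal/mol at ωB97M-V/def2-TZVP//B3LYP-D3(BJ)/def2-SVP in the gas phase, in free energy (low modes after Grimme, 1 atm), above the separated molecules. The standard state is the last thing we vary, and it leaves us with a barrier of 35.1 kcal/mol at ωB97M-V/def2-TZVP//B3LYP-D3(BJ)/def2-SVP in the gas phase, in free energy (harmonic, 1 M), above the separated molecules. The same change with the low modes treated this way gives a barrier of 35.7 kcal/mol at ωB97M-V/def2-TZVP//B3LYP-D3(BJ)/def2-SVP in the gas phase, in free energy (low modes after Grimme, 1 M), above the separated molecules.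

Next we hold the geometries still and change the method. Keeping the structures of the saddle point and of the minima on both sides as B3LYP-D3(BJ)/def2-SVP gave them, the barrier in electronic energy above the separated molecules in the gas phase is 20.7 kcal/mol at B3LYP-D3(BJ)/def2-SVP, 28.5 kcal/mol at B3LYP/6-31G(d), 19.8 kcal/mol at B3LYP-D3(BJ)/6-31G(d), 24.1 kcal/mol at M06-2X/def2-TZVP and 23.4 kcal/mol at ωB97M-V/def2-TZVP. Taking these in turn, set against B3LYP-D3(BJ)/def2-SVP, B3LYP/6-31G(d)//B3LYP-D3(BJ)/def2-SVP raises the barrier, counted from the separated molecules, by 7.8 kcal/mol; both barriers are in electronic energy in the gas phase. Next, set against B3LYP-D3(BJ)/def2-SVP, B3LYP-D3(BJ)/6-31G(d)//B3LYP-D3(BJ)/def2-SVP moves the barrier, counted from the separated molecules, by 0.9 kcal/mol: the two values count as about the same; both barriers are in electronic energy in the gas phase. Last, set against B3LYP-D3(BJ)/def2-SVP, M06-2X/def2-TZVP//B3LYP-D3(BJ)/def2-SVP raises the barrier, counted from the separated molecules, by 3.4 kcal/mol; both barriers are in electronic energy in the gas phase.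

Where does the step lead? The path ends with a reaction energy of -11.6 kcal/mol at ωB97M-V/def2-TZVP//B3LYP-D3(BJ)/def2-SVP in the gas phase, in electronic energy, between the minima at the two ends of the path. The geometry's own method has a reaction energy of -2.9 kcal/mol at B3LYP-D3(BJ)/def2-SVP in the gas phase, in electronic energy, between the minima at the two ends of the path. We also note a reaction energy of -13.9 kcal/mol at ωB97M-V/def2-TZVP//B3LYP-D3(BJ)/def2-SVP in the gas phase, in electronic energy, between the separate, relaxed molecules of the two sides. The blind forecast of -13.0 kcal/mol for the reaction energy in electronic energy between the separate, relaxed molecules of the two sides at ωB97M-V/def2-TZVP//B3LYP-D3(BJ)/def2-SVP in the gas phase lies 0.9 kcal/mol over the calculated value and counts as a hit.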